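How high is the barrier in this step? I turn to the drawing. `[Ni:6]([Cl:4])(<-[P:5](C1CCCCC1)(C1CCCCC1)C1CCCCC1)[CH2:2][CH2:1]c1ccc(cc1[N+]([O-])=O)-c1nnc(S(CC)(=O)=O)o1>>[NiH:6]<-1([Cl:4])(<-[CH:1](c2ccc(cc2[N+](=O)[O-])-c2oc(nn2)S(=O)(CC)=O)=[CH2:2]1)<-[P:5](C1CCCCC1)(C1CCCCC1)C1CCCCC1`. The source of geometries and energies is a neural network potential, OrbMol v2. I start at the metal. The ligands on Ni6 at the start include tricyclohexylphosphine and chloride. C2 ties the alkyl chain to Ni6, and C1 carries H1 and the aryl ring. That ring bears a nitro group and an oxadiazole ring with an ethyl sulfonyl group. As drawn, the step is a beta-hydride elimination at nickel. As drawn, Ni6-H1 forms while C1-H1 breaks; C1 joins Ni6 as part of the bound alkene. At the start H1 and C1 are held by Ni6 in an agostic contact, which the drawing leaves out. This is one step of the cycle, from a complex taken as formed. I hear the forecast out first.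

The forecaster was given the drawing, the kind of step, the method and a note on the starting form, and no number. The forecaster saw a nickel alkyl with a vacant site, where much of the motion toward the hydride had already happened and no ligand had to leave first. It judged that only a modest stretch of C1-H1, a shortening of Ni6-H1 and a turn of the C1-C2 unit toward side-on contact remained. The compact, electrophilic nickel, sharpened by chloride, seemed ready to hold the hydrogen well, and the strong, bulky phosphine suited the low coordination number. It reasoned that, with C2 opposite P5, the hydride had to develop at a site beside the phosphine, which looked cheap. The electron-poor aryl on C1 seemed to weaken donation from C1-H1 and add a little to the barrier, yet it also made the forming alkene a better acceptor of back-donation from nickel late in the step. It expected the ortho nitro group to add some strain during the rotation. The forecaster settled on a small barrier and a saddle point with C1-H1 well stretched and Ni6-H1 only slightly beyond its final hydride length.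

I take the geometry first. C1-H1 is 1.23 Å in the starting form. In the starting form Ni6-C1 stands at 2.07 Å. At the top of the barrier Ni6-H1 reads 1.44 Å; it is 1.60 Å in the starting form and 1.42 Å in the final form. On Ni6-H1 in the transition state the forecaster named 1.47 Å, which is 0.03 Å too long. In the starting form C2-C1 is 1.47 Å, at the top of the barrier 1.40 Å, in the final form 1.36 Å. Ni6-C2 is 1.89 Å in the starting form and 2.01 Å at the top of the barrier. In the starting form Ni6-P5 is 2.27 Å, at the top of the barrier 2.20 Å, in the final form 2.16 Å. At the top of the barrier Ni6-Cl4 reads 2.21 Å; it is 2.17 Å in the starting form and 2.24 Å in the final form. No length is given for C1-H1 at the saddle, where the method is less certain. At the start C2 stands across Ni6 from P5, at the end the former H1 from Cl4, and no rearranged form was calculated.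

Then the energies. OrbMol v2 was fitted to ωB97M-V/def2-TZVPD, and a small network trained at that level on similar steps corrected the electronic energies. All three points were computed with paired spins, as a singlet. Counting starts at the starting minimum, in gas-phase electronic energy, unless noted. I find a climb of 1.8 kcal/mol in electronic energy to the saddle point. A single initial conformer underlies the barrier. For the barrier in electronic energy the guess stood at 6.0 kcal/mol, 4.2 kcal/mol too high. The end minus the start is 0.7 kcal/mol in electronic energy, too little to call one the lower. One barrier of the step, forward or back, is near the error of the method. Zero-point energy is missing from the electronic energies, and a hydrogen moves in this step. Thermal terms were taken from the potential without the correction. With those I get a free energy barrier of 1.4 kcal/mol at 298 K and one atmosphere (low modes after Grimme). In free energy at 298 K, end minus start is 0.1 kcal/mol. With zero-point energy the reverse barrier lies under one kcal/mol.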